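What could a forecaster working blind see, and what could it not? It saw the structures and no number of the calculation. The reaction before it was `CC/[CH:9]=[N+:8](/C)[CH2-:6].OC[C:7]#[CH:3]>>CC[C@@H:9]1[N:8](C)[CH2:6][C:7](CO)=[CH:3]1`.

The step drawn here, read from left to right, is a 1,3-dipolar cycloaddition of an azomethine ylide to an alkyne.

Partner A is `[CH2-:6]/[N+:8](C)=[CH:9]\CC`, which bears C6, N8 and C9, and partner B is `[CH:3]#[C:7]CO`, which bears C3 and C7.

What can be read from the drawing alone? In partner A, N8 carries a methyl group and the formal positive charge. It stands between C6, a methylene end with the formal negative charge, and C9, which bears the ethyl group. In partner B, C3 is the terminal alkyne carbon and C7 bears the hydroxymethyl group. Two bonds are drawn as new, C9-C3 and C6-C7, and they close a ring of five atoms. The triple bond between C3 and C7 stands as a double bond in the product, and the double bond between C9 and N8 as a single bond.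

What should the barrier be? The forecaster reasoned that partner A, with no stabilizing acceptor group, should be a high-lying and very electron-rich dipole. It expected the hydroxymethyl group on the alkyne to withdraw and donate only weakly. The forecaster argued that bending toward the alkyne should be cheap in delocalization energy. It also expected a small frontier orbital gap. The forecaster concluded with a figure for the barrier above the complex of the two partners.

How long should the two contacts be at the saddle point? The forecaster judged C6 to be the more carbanion-like end of partner A. It expected C6-C7 to be the more advanced contact, and C9-C3 should lag at the ethyl-bearing end. The forecaster reasoned that an exothermic step should put its transition state well before the product geometry, and it concluded that the transition state would be early.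

The height of the climb has to be settled before anything else. What follows is electronic energy at ωB97M-V/def2-TZVP on geometries from B3LYP-D3(BJ)/def2-SVP in the gas phase wherever nothing else is named, with each barrier counted from the complex of the two partners. The calculation gives a barrier of 3.5 kcal/mol in electronic energy above the complex of the two partners at ωB97M-V/def2-TZVP//B3LYP-D3(BJ)/def2-SVP in the gas phase. The blind forecast of 12.0 kcal/mol for the barrier in electronic energy above the complex of the two partners at ωB97M-V/def2-TZVP//B3LYP-D3(BJ)/def2-SVP in the gas phase came out 8.5 kcal/mol too high.

What does reaching that point cost each partner? The electronic distortion energy of partner A at B3LYP-D3(BJ)/def2-SVP in the gas phase, 6.0 kcal/mol, and that of partner B, 5.1 kcal/mol, are about the same. Against that stands an electronic interaction energy of -14.2 kcal/mol between the two distorted partners at the transition state at B3LYP-D3(BJ)/def2-SVP in the gas phase. The step as a whole comes with a -82.7 kcal/mol reaction energy in electronic energy between the minima at the two ends of the path at ωB97M-V/def2-TZVP//B3LYP-D3(BJ)/def2-SVP in the gas phase.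

Now the geometry: how far apart do the reacting carbons stand at the saddle point? The optimised structure has a C9-C3 distance of 2.50 Å at the transition state. The forecast of 2.40 Å for C9-C3 came out 0.10 Å too short, which counts as a hit. The second contact comes out as a C6-C7 distance of 2.55 Å. The forecast of 2.25 Å for C6-C7 came out 0.30 Å too short. For comparison, the finished ring has a C9-C3 distance of 1.51 Å at the product end of the path and a C6-C7 distance of 1.51 Å.

A distance alone says little about how much bonding exists, so what do the electrons do? The bond orders are of Wiberg's kind, in the IAO basis and the charges are IAO charges, at B3LYP-D3(BJ)/def2-SVP. What kind of path joins the two ends? The path has a single stage, and along the path C9-C3 and C6-C7 change together. The new contacts carry a C9-C3 bond order of 0.20 at the transition state and a C6-C7 bond order of 0.19. The old bonds carry a C9-N8 bond order of 1.35, a C6-N8 bond order of 1.33 and a C3-C7 bond order of 2.64. One question remains: how far has the step come at its saddle point? On average the two forming bonds stand at 17% of their change in bond order. The blind forecast that the transition state would be early holds: the transition state is early.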